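Two bonds have to be made in `Br[c:1]1[cH:5][cH:2]o[cH:6]1.O=C1C=C(Br)C(=O)[CH:9]=[CH:7]1>>O=C1C=C(Br)C(=O)[C@H:9]2[C@@H:2]3O[C@@H:6]([C:1](Br)=[CH:5]3)[C@@H:7]12`: C2-C9 and C6-C7. None is drawn as breaking, yet the double bonds change places. C2-C5 drops to a single bond, C1-C6 drops to a single bond, C9-C7 drops to a single bond, and C5-C1 rises to a double bond.

As drawn, from left to right, this step is a Diels-Alder reaction.

What can the drawing alone tell us? C2 and C6 are the two carbons joined to the oxygen of the five-membered ring, and bromine stands on C1. C9 and C7 are neighbours in the six-membered ring, each bonded to a carbonyl carbon, and the other double bond of that ring carries the second bromine. In the product, the oxygen bridges C2 and C6.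

Before any barrier can be trusted, one thing has to be known: where do the structures come from? The saddle point and the minima on both sides were optimised at B3LYP-D3(BJ)/def2-SVP. At that saddle point the reacting atoms form a ring of six atoms, and the shape is endo. Every other level here is a single point on those structures. Two questions stay open. How high is the barrier, and how far does its value differ from level to level?

What follows is electronic energy at B3LYP-D3(BJ)/def2-SVP in the gas phase, with each barrier counted from the separated molecules, wherever nothing else is named. The calculation gives a barrier of 9.8 kcal/mol at B3LYP-D3(BJ)/def2-SVP in the gas phase, in electronic energy, above the separated molecules. And the other end of the path? This step comes with a -10.2 kcal/mol reaction energy at B3LYP-D3(BJ)/def2-SVP in the gas phase, in electronic energy, between the separate, relaxed molecules of the two sides.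

What does M06-2X/6-31G(d) make of these structures? Its single point yields a barrier of 10.1 kcal/mol at M06-2X/6-31G(d)//B3LYP-D3(BJ)/def2-SVP in the gas phase, in electronic energy, above the separated molecules. For the two ends of the path, the same single points supply a -15.1 kcal/mol reaction energy at M06-2X/6-31G(d)//B3LYP-D3(BJ)/def2-SVP in the gas phase, in electronic energy, between the separate, relaxed molecules of the two sides. How large is the gap to the geometry's own level? From B3LYP-D3(BJ)/def2-SVP to M06-2X/6-31G(d)//B3LYP-D3(BJ)/def2-SVP the barrier, counted from the separated molecules, moves by 0.3 kcal/mol: the two values count as about the same; both barriers are in electronic energy in the gas phase.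

The next name to test is PBE0-D3(BJ)/def2-SVP. Here the saddle point stands at a barrier of 5.4 kcal/mol at PBE0-D3(BJ)/def2-SVP//B3LYP-D3(BJ)/def2-SVP in the gas phase, in electronic energy, above the separated molecules. The step as a whole then carries a -19.3 kcal/mol reaction energy at PBE0-D3(BJ)/def2-SVP//B3LYP-D3(BJ)/def2-SVP in the gas phase, in electronic energy, between the separate, relaxed molecules of the two sides. Again the sceptic asks for the difference. From B3LYP-D3(BJ)/def2-SVP to PBE0-D3(BJ)/def2-SVP//B3LYP-D3(BJ)/def2-SVP the barrier, counted from the separated molecules, falls by 4.4 kcal/mol; both barriers are in electronic energy in the gas phase.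

That leaves ωB97X-D/def2-SVP. Its single points come to a barrier of 11.3 kcal/mol at ωB97X-D/def2-SVP//B3LYP-D3(BJ)/def2-SVP in the gas phase, in electronic energy, above the separated molecules. Between the two sides they place a -16.2 kcal/mol reaction energy at ωB97X-D/def2-SVP//B3LYP-D3(BJ)/def2-SVP in the gas phase, in electronic energy, between the separate, relaxed molecules of the two sides. And the difference this time? From B3LYP-D3(BJ)/def2-SVP to ωB97X-D/def2-SVP//B3LYP-D3(BJ)/def2-SVP the barrier, counted from the separated molecules, rises by 1.5 kcal/mol; both barriers are in electronic energy in the gas phase.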